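How high is the barrier of this step, and how far does the answer depend on the calculation behind it?

Let us begin with what the drawing shows at the reacting atoms: `C1COC(C[CH:8]=[O+:6][BH3-:7])O1>>C1COC(C[CH2:8][O:6][BH2:7])O1`. As drawn, from left to right, this step is a hydride shift from boron to carbon in the Lewis adduct of a borane and a carbonyl compound.

Take the left side atom by atom. C8 carries one hydrogen and a methylene group, and it is drawn with a double bond to O6. O6 bears the formal positive charge and is joined to B7. B7 bears the formal negative charge and carries three hydrogens, one of them the named H7. The methylene group on C8 leads to a carbon of a five-membered dioxolane ring; this ring carbon carries one hydrogen and is bonded to both ring oxygens. Two further ring carbons link these oxygens, and no bond of the ring stands among those that change.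

Now the changes. The B7-H7 bond breaks and the H7-C8 bond forms, so one bond forms and one breaks. The C8-O6 bond drops to a single bond. The B7-O6 bond is drawn single on both sides of the arrow. The product is neutral at every atom: C8 now bears two hydrogens, the former H7 among them, O6 joins C8 and B7 by single bonds, and B7 bears two hydrogens.

Electronic energies in the gas phase, barriers from the reactant at its lowest located minimum; both levels on geometries from B3LYP-D3(BJ)/def2-SVP. This step's barrier is 13.6 kcal/mol at M06-2X/def2-TZVP and 13.4 kcal/mol at ωB97M-V/def2-TZVP: it moves by -0.2 kcal/mol. That move has a median of 0.0 kcal/mol in its class (151 steps computed alike) and runs from -0.3 kcal/mol to +0.3 kcal/mol in eight of ten: this step lies inside that span. The class's median move, 0.0 kcal/mol, is small: what counts on a next step of this class computed alike is the allowance: the barrier at M06-2X/def2-TZVP with the median added came within 0.3 kcal/mol of the barrier at ωB97M-V/def2-TZVP in eight of ten or more of these steps. For this step the sum is 13.6 kcal/mol and the barrier at ωB97M-V/def2-TZVP 13.4 kcal/mol: 0.2 kcal/mol apart, within the allowance; with nothing added the two barriers lie 0.2 kcal/mol apart; this step is itself among the 151 steps counted.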